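`C[C@@:9](c1ccc(Br)cc1)([CH2:6][CH:5]=[CH2:2])[CH:7]=[CH2:8]`

The ring to look at has six atoms at the transition state, C2, C5, C6, C9, C7 and C8, and they belong to this step: `C[C@@:9](c1ccc(Br)cc1)([CH2:6][CH:5]=[CH2:2])[CH:7]=[CH2:8]>>C/[C:9](c1ccc(Br)cc1)=[CH:7]/[CH2:8][CH2:2][CH:5]=[CH2:6]`. As drawn, from left to right, this step is a Cope rearrangement.

On the left side, C9 is a quaternary carbon. It carries a methyl group, a benzene ring with bromine on it, a vinyl group (C7 and C8) and an allyl group (C6, C5 and C2). C9 is drawn as a stereocentre on the left; on the right it is an alkene carbon. The drawing tells me what has to change. C2-C8 forms and C6-C9 breaks. C5-C6 rises to a double bond, and so does C9-C7, while C2-C5 and C7-C8 each drop to a single bond. At the saddle point the six atoms lie roughly as in the boat form of cyclohexane.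

The saddle point and the minima on both sides were optimised at B3LYP-D3(BJ)/def2-SVP in gas phase, and every other level here is a single point on those geometries. What does it cost to reach that boat? How far does the number differ from one level to the next? And what does the whole step give back?

What follows is electronic energy at B3LYP-D3(BJ)/def2-SVP in the gas phase, with each barrier counted from the reactant at its lowest located minimum, wherever nothing else is named.

Take the shifts before the barriers, beginning with a different basis set. In electronic energy in the gas phase, the change from B3LYP-D3(BJ)/def2-SVP to B3LYP-D3(BJ)/6-31G(d)//B3LYP-D3(BJ)/def2-SVP moves the barrier, counted from the reactant at its lowest located minimum, by 0.4 kcal/mol: the two values count as about the same. The next level keeps that basis set. In electronic energy in the gas phase, the change from B3LYP-D3(BJ)/def2-SVP to B3LYP/6-31G(d)//B3LYP-D3(BJ)/def2-SVP raises the barrier, counted from the reactant at its lowest located minimum, by 1.5 kcal/mol. The last level returns to the original basis set and changes the functional. In electronic energy in the gas phase, the change from B3LYP-D3(BJ)/def2-SVP to PBE0-D3(BJ)/def2-SVP//B3LYP-D3(BJ)/def2-SVP raises the barrier, counted from the reactant at its lowest located minimum, by 3.7 kcal/mol.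

Now the barriers themselves, in the same order. Closing C2-C8 while opening C6-C9 costs a barrier of 37.4 kcal/mol in electronic energy above the reactant at its lowest located minimum at B3LYP-D3(BJ)/def2-SVP in the gas phase. Next in line stands a barrier of 37.0 kcal/mol in electronic energy above the reactant at its lowest located minimum at B3LYP-D3(BJ)/6-31G(d)//B3LYP-D3(BJ)/def2-SVP in the gas phase. Then comes a barrier of 38.9 kcal/mol in electronic energy above the reactant at its lowest located minimum at B3LYP/6-31G(d)//B3LYP-D3(BJ)/def2-SVP in the gas phase. The final level of the series has a barrier of 41.1 kcal/mol in electronic energy above the reactant at its lowest located minimum at PBE0-D3(BJ)/def2-SVP//B3LYP-D3(BJ)/def2-SVP in the gas phase.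

What about the far end of the path, where the product carries its two double bonds at opposite ends of the new chain? For the whole step the calculation arrives at a reaction energy that comes to -5.9 kcal/mol in electronic energy between the reactant and the product, each at its lowest located minimum at B3LYP-D3(BJ)/def2-SVP in the gas phase. Next in line stands a reaction energy that comes to -6.6 kcal/mol in electronic energy between the reactant and the product, each at its lowest located minimum at B3LYP-D3(BJ)/6-31G(d)//B3LYP-D3(BJ)/def2-SVP in the gas phase. Then comes a reaction energy that comes to -9.1 kcal/mol in electronic energy between the reactant and the product, each at its lowest located minimum at B3LYP/6-31G(d)//B3LYP-D3(BJ)/def2-SVP in the gas phase. The series closes with a reaction energy that comes to -6.2 kcal/mol in electronic energy between the reactant and the product, each at its lowest located minimum at PBE0-D3(BJ)/def2-SVP//B3LYP-D3(BJ)/def2-SVP in the gas phase.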